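Bonds to make in `CC(C)(C)[C:3]#[N+:9][S-:1].CS[CH:5]=[CH2:7]>>CS[C@@H:5]1[S:1][N:9]=[C:3](C(C)(C)C)[CH2:7]1`: C3-C7 and S1-C5 are the two new ones. Nothing breaks outright. C7-C5 drops to a single bond, and C3-N9, drawn triple on the left, is drawn double on the right.

The step drawn here, read from left to right, is a 1,3-dipolar cycloaddition of a nitrile sulfide to an alkene.

Reading the left side atom by atom: C3 carries the tert-butyl group and is joined to N9, and N9 is joined to S1. N9 has the formal plus charge and S1 the formal minus charge. In the other partner, C5 carries the methylthio group and C7 is the methylene end. So the drawing pairs S1 with C5, the carbon that already has a sulfur on it, and C3 with C7.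

Neither partner has a ring as drawn. The product has a ring of five atoms. Walking round it: S1, N9, C3, C7, C5, and back to S1. S1 and N9 stay joined, the tert-butyl group stays on C3, and C5 now holds two sulfur atoms. The formal charges are gone on the right.

Still open: where the transition state lies, how high it is, and how C3-C7 and S1-C5 change relative to each other.

Convention for these notes: energies are given in electronic energy at B3LYP-D3(BJ)/def2-SVP in the gas phase, unless something else is named, and a barrier is counted from the complex of the two partners. Also, bond orders are Wiberg bond orders in the IAO basis and charges are IAO charges.

I want two distances in view along the path: C3-C7 and S1-C5. 3% into the stretch of the path in which the bonds change, the electronic energy at B3LYP-D3(BJ)/def2-SVP in the gas phase stands at 8.3 kcal/mol above the complex of the two partners; C3-C7 is 2.62 Å long (bond order 0.07), S1-C5 is 3.18 Å long (0.06).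

Where does the transition state lie? The transition state lies at 29% of the stretch of the path in which the bonds change. Judged by how far the bond changes have come, the transition state is early.

How high is it? The calculation finds a barrier in electronic energy above the complex of the two partners at B3LYP-D3(BJ)/def2-SVP in the gas phase that comes to 12.4 kcal/mol. Beside that stands a barrier in electronic energy above the complex of the two partners at ωB97M-V/def2-TZVP//B3LYP-D3(BJ)/def2-SVP in the gas phase that comes to 16.1 kcal/mol.

How many stages does the path have? The path has a single stage.

Do C3-C7 and S1-C5 change together or one after the other? C3-C7 is half changed at 38% of the stretch of the path in which the bonds change, and S1-C5 is half changed at 54% of that stretch.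

Back to the same two distances, C3-C7 and S1-C5. 50% into the stretch of the path in which the bonds change, the electronic energy at B3LYP-D3(BJ)/def2-SVP in the gas phase stands at 4.5 kcal/mol above the complex of the two partners; C3-C7 is 1.80 Å long (bond order 0.73), S1-C5 is 2.79 Å long (0.45).

At 50% of that stretch the path is not yet at its end: the energy there lies 37.9 kcal/mol above the minimum at the product end of the path. The computed step has a -33.4 kcal/mol reaction energy in electronic energy between the minima at the two ends of the path at B3LYP-D3(BJ)/def2-SVP in the gas phase. For steps of this kind the more reliable ωB97M-V/def2-TZVP puts the reaction energy about 10 kcal/mol lower than B3LYP-D3(BJ)/def2-SVP does, which would make it about -43 kcal/mol for this step.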